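`CCC/[CH:4]=[CH:7]/[CH2:5][N:8]=[N+:2]=[N-:1]`

N1-C4 forms in `CCC/[CH:4]=[CH:7]/[CH2:5][N:8]=[N+:2]=[N-:1]>>CCC[C@@H:4]([CH:7]=[CH2:5])[N:1]=[N+:2]=[N-:8]`. N8-C5 breaks in the same step. The step drawn here, read from left to right, is a [3,3]-sigmatropic shift of an allylic azide (Winstein rearrangement). The reactant `CCC/[CH:4]=[CH:7]/[CH2:5][N:8]=[N+:2]=[N-:1]` is an open chain. C5 is a methylene carbon bearing the azide group through N8, and the azide runs N8, N2, N1, with the positive formal charge on N2 and the negative one on N1. C5 is joined to C7, and C7 is double-bonded to C4, which carries one hydrogen and a propyl group. In the product `[CH2:5]=[CH:7][C@H:4](CCC)[N:1]=[N+:2]=[N-:8]`, C5-C7 rises to a double bond and C7-C4 drops to a single bond. C4 carries hydrogen, the propyl group, the vinyl group and N1, and is drawn as a stereocentre. C5 is the methylene end of the vinyl group. N1 is the attachment atom of the azide, and N8 carries the negative formal charge. No structure was relaxed in a solvent model: each such model acts on the gas-phase geometries as they are; barriers are heights above the reactant at its lowest located minimum; barriers are told in electronic energy, at B3LYP-D3(BJ)/def2-SVP. For this step the calculation gives a barrier of 23.9 kcal/mol in the gas phase and of 21.9 kcal/mol in a conductor-like polarizable continuum model of acetonitrile, a shift of -2.0 kcal/mol with the change of medium. Among the steps counted for the class, 140 in all, the same change of medium shifts the barrier by -1.7 kcal/mol in the median, and by -2.6 kcal/mol to -0.7 kcal/mol in eight of ten; this step belongs to those counted and lies within that span. When a further step of the class is taken up, the estimate of the barrier in the conductor-like model of acetonitrile is the value in the gas phase less 1.7 kcal/mol; the margin that goes with the estimate is 1.0 kcal/mol, the farthest that the span runs from its median; no error of a continuum model is in that margin, only the spread of the shift; with 1.0 kcal/mol of margin on 1.7 kcal/mol, eight cases of ten share the sign of the shift, while its size runs from -2.6 kcal/mol to -0.7 kcal/mol. For the step at hand, 23.9 kcal/mol less 1.7 kcal/mol gives 22.2 kcal/mol, beside 21.9 kcal/mol computed in the conductor-like model of acetonitrile, a distance of 0.3 kcal/mol, inside the margin; with nothing taken off the gap would be 2.0 kcal/mol.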